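Look at what is drawn before you think about any energy. The nitrone `[CH2:7]=[N+:1]([O-:3])CC` has a bare methylene end at C7, an ethyl group on N1 and a formally negative O3 beside the formally positive N1. The alkyne `C[C:2]#[C:9]Br` carries a methyl group on C2 and a bromine on C9. Which bonds must be made? C7-C2 forms and O3-C9 forms while C7-N1 drops to a single bond, and the product `CCN1CC(C)=C(Br)O1` is a ring of five atoms that keeps a double bond between the two former alkyne carbons.

How high should the climb be? The forecaster reasoned that the open methylene end would make the approach of the alkyne easy. It reasoned that the bromine would help the dipole engage the triple bond. It also thought that bending a linear alkyne toward the ring would cost energy, so the barrier was expected to be moderate. For the energy of reaction, the forecaster argued that two new single bonds would replace pi bonding and that the charge separation would be relieved. It expected ring closure and lost conjugation to take some of that release back.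

Now you need a convention: the level is ωB97M-V/def2-TZVP//B3LYP-D3(BJ)/def2-SVP in the gas phase and the energies are given in electronic energy, unless something else is named; a barrier is counted from the separated molecules. For this saddle point the calculation gives a 14.9 kcal/mol barrier in electronic energy above the separated molecules at ωB97M-V/def2-TZVP//B3LYP-D3(BJ)/def2-SVP in the gas phase. On the height of the climb, the blind forecast of 16.0 kcal/mol for the barrier in electronic energy above the separated molecules at ωB97M-V/def2-TZVP//B3LYP-D3(BJ)/def2-SVP in the gas phase was 1.1 kcal/mol too high, which counts as a hit. The two sides of the equation are separated by a reaction energy of -53.4 kcal/mol in electronic energy between the separate, relaxed molecules of the two sides at ωB97M-V/def2-TZVP//B3LYP-D3(BJ)/def2-SVP in the gas phase. The blind forecast of -40.0 kcal/mol for the reaction energy in electronic energy between the separate, relaxed molecules of the two sides at ωB97M-V/def2-TZVP//B3LYP-D3(BJ)/def2-SVP in the gas phase was 13.4 kcal/mol too high.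

Is that the only number you can quote for this barrier? Keep the geometries fixed and change the level: the barrier in electronic energy above the separated molecules in the gas phase, always with the saddle point and the minima on both sides as optimised at B3LYP-D3(BJ)/def2-SVP, comes to 10.2 kcal/mol at B3LYP-D3(BJ)/def2-SVP, 14.1 kcal/mol at B3LYP-D3(BJ)/def2-TZVP, 12.7 kcal/mol at PBE0-D3(BJ)/def2-TZVP and 14.9 kcal/mol at ωB97M-V/def2-TZVP. Against the geometry's own level, in electronic energy in the gas phase, the change from B3LYP-D3(BJ)/def2-SVP to B3LYP-D3(BJ)/def2-TZVP//B3LYP-D3(BJ)/def2-SVP raises the barrier, counted from the separated molecules, by 3.9 kcal/mol. With the other functional, in electronic energy in the gas phase, the change from B3LYP-D3(BJ)/def2-SVP to PBE0-D3(BJ)/def2-TZVP//B3LYP-D3(BJ)/def2-SVP raises the barrier, counted from the separated molecules, by 2.5 kcal/mol.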